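`CC(=O)[C:5]#[N+:6][O-:2].C/[CH:7]=[CH:3]/C=O`

Two bonds have to be made in this step, C5-C7 and O2-C3, and none has to be broken outright. The partners are `CC(=O)[C:5]#[N+:6][O-:2]`, whose carbon C5, nitrogen N6 and oxygen O2 stand in a row, and `C/[CH:7]=[CH:3]/C=O`, which offers the carbons C7 and C3. In the product `CC(=O)[C:5]1=[N:6][O:2][C@@H:3](C=O)[C@@H:7]1C` these atoms make up a five-membered ring. C5-N6 drops to a double bond and C7-C3 drops to a single bond as drawn. The saddle point is one structure, yet what is its barrier? In which kind of energy is it quoted, and from where is it counted?

A convention comes before any figure: energies are given in electronic energy at ωB97M-V/def2-TZVP//B3LYP-D3(BJ)/def2-SVP in the gas phase, unless something else is named, and a barrier is counted from the separated molecules. On that convention the calculation gives a barrier of 10.0 kcal/mol in electronic energy above the separated molecules at ωB97M-V/def2-TZVP//B3LYP-D3(BJ)/def2-SVP in the gas phase.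

The kind of energy is taken up next. With the vibrational ground level included, the same saddle point has a barrier of 11.0 kcal/mol in electronic energy with zero-point energy above the separated molecules at ωB97M-V/def2-TZVP//B3LYP-D3(BJ)/def2-SVP in the gas phase. The thermal terms then lead to a barrier of 10.4 kcal/mol in enthalpy above the separated molecules at ωB97M-V/def2-TZVP//B3LYP-D3(BJ)/def2-SVP in the gas phase. How far does the free energy move the figure? The computed value is a barrier of 23.9 kcal/mol in free energy (harmonic, 1 atm) above the separated molecules at ωB97M-V/def2-TZVP//B3LYP-D3(BJ)/def2-SVP in the gas phase. If the low vibrational modes are treated differently, the result is a barrier of 24.4 kcal/mol in free energy (low modes after Grimme, 1 atm) above the separated molecules at ωB97M-V/def2-TZVP//B3LYP-D3(BJ)/def2-SVP in the gas phase. The standard state of a free energy names the concentration or pressure at which every species is counted, and for a dissolved species it is by custom a concentration of one mole per litre. Referred to that state, the harmonic treatment yields a barrier of 22.0 kcal/mol in free energy (harmonic, 1 M) above the separated molecules at ωB97M-V/def2-TZVP//B3LYP-D3(BJ)/def2-SVP in the gas phase.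

The starting point of the count remains. The two molecules form a complex ahead of the saddle point, and this complex is a zero of its own. Counted from it, the step shows a barrier of 15.8 kcal/mol in electronic energy above the complex of the two partners at ωB97M-V/def2-TZVP//B3LYP-D3(BJ)/def2-SVP in the gas phase. The free energy on this zero comes out as a barrier of 18.1 kcal/mol in free energy (harmonic, 1 atm) above the complex of the two partners at ωB97M-V/def2-TZVP//B3LYP-D3(BJ)/def2-SVP in the gas phase. As for the distance between the two zeros at the level of the geometries, counted from the complex of the two partners the barrier in electronic energy at B3LYP-D3(BJ)/def2-SVP in the gas phase is 8.4 kcal/mol higher than counted from the separated molecules. One caution: in a basis of this size each partner borrows the other's basis functions once the two are close, which lowers the complex and the transition state by a few kcal/mol against the separated molecules (basis-set superposition).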